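Notes to self, one step: `c12ccc(cc1cccc2)C[N:6](CCC[CH2:3][Br:7])[C@@H]1C[C@@H](NC1)C(=O)N1Cc2ccccc2C1>>c12c(CN(C([C@@H]3NC[C@H]([N+:6]4(Cc5ccc6ccccc6c5)CCC[CH2:3]4)C3)=O)C2)cccc1.[Br-:7]`.

The forecaster thought of the charges before anything else. It reasoned that a neutral molecule would have to give an ion pair here, and it reasoned that in the gas phase this would cost energy. The forecaster judged C3 an unhindered primary carbon and bromide a good leaving group. It expected both to make the step cheaper. The forecaster reasoned that the four-carbon tether would hold N6 close to C3. It thought the naphthylmethyl group would help carry the growing positive charge. Against that, the forecaster argued that the groups on N6 would get in the way of the attack. It expected the closing ring to bend the nitrogen-carbon-bromine angle below straight, at some cost. The forecaster concluded that these effects would balance out at one figure for the cost of the step. For the saddle point, it reasoned that the charge would have to separate, so C3-Br7 should be stretched past a normal bond. N6-C3 should be somewhat longer than the final bond, and the forecaster reasoned that ring geometry and the groups on N6 would keep it from getting shorter.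

Now the drawing itself. The reactant is neutral, and N6 is a tertiary amine nitrogen carrying the bromobutyl chain, a naphthylmethyl group and a carbon of the pyrrolidine ring. The products are a cation with a formal positive charge on N6, plus bromide. N6-C3 forms and C3-Br7 breaks.

The change drawn is a displacement of bromide by an amine of the same chain, which closes a ring.

OrbMol v2 (a neural network potential) gave the energies and coordinates.

The scale is gas-phase free energy (298 K, 1 atm, low modes after Grimme), from the path's first minimum.

Height of the step: the calculation yields a 27.1 kcal/mol barrier. The blind forecast of 24.0 kcal/mol for the barrier lies 3.1 kcal/mol under the calculated value. Next comes a 1.6 kcal/mol reaction energy, between the two end minima, where the products lie together as an ion pair. The barrier is that of one initial conformer.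

Turning to the carbon-bromine bond, the optimised reactant has C3-Br7 measuring 1.95 Å at the path's start. The saddle point shows C3-Br7 of length 2.50 Å in the transition structure. The guess of 2.60 Å for C3-Br7 is 0.10 Å longer than the calculated value.

The bond orders are of Wiberg's kind, taken from GFN2-xTB. The saddle point carries a C3-Br7 bond order of 0.55 at the transition state, next to an N6-C3 bond order of 0.33.

On the new bond, the optimised product has N6-C3 at 1.53 Å in the path's last minimum. The saddle point has N6-C3 of length 2.04 Å in the transition structure. The guess of 2.05 Å for N6-C3 is 0.01 Å longer than the calculated value. The potential approximates ωB97M-V in def2-TZVPD. The uphill reaction energy belongs to the gas phase. A polar solvent stabilises the ammonium and bromide ions, and there such a ring closure runs downhill.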